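Question: how high is the barrier for the addition of `C[N:9]=[O:4]` to `[O:6]=[C:7](O)O`, and by how much does the number move when the level of theory is changed?

The bonds change in a ring of four atoms at the saddle point: N9, O4, C7 and O6. In the labelled reactants, `C[N:9]=[O:4]` and `O[C:7](O)=[O:6]`, N9 is doubly bonded to O4 and carries a methyl group, while C7 is doubly bonded to O6 and carries two hydroxyl groups. In the product `C[N:9]1[O:4][C:7](O)(O)[O:6]1` the four atoms are joined in a cycle. Two bonds are needed for that: N9-O6 forms, and O4-C7 forms. Within each reactant, N9-O4 drops to a single bond and C7-O6 drops to a single bond. The methyl group and the two hydroxyl groups stay where they were.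

The structures tell which bonds change; the height of the climb has to come from the calculation. A convention is needed for the energies: the level is B3LYP-D3(BJ)/def2-SVP in the gas phase and the energies are given in electronic energy, unless something else is named; a barrier is counted from the separated molecules. What does the geometry's own level give, and what do the two other functionals give as single points?

The calculation gives a 53.3 kcal/mol barrier in electronic energy above the separated molecules at B3LYP-D3(BJ)/def2-SVP in the gas phase. The next functional gives a 57.9 kcal/mol barrier in electronic energy above the separated molecules at M06-2X/def2-TZVP//B3LYP-D3(BJ)/def2-SVP in the gas phase. The remaining one gives a 55.6 kcal/mol barrier in electronic energy above the separated molecules at ωB97M-V/def2-TZVP//B3LYP-D3(BJ)/def2-SVP in the gas phase.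

Which way, and by how much, does each of the two move the number against the level of the geometry? According to the calculation, going from B3LYP-D3(BJ)/def2-SVP to M06-2X/def2-TZVP//B3LYP-D3(BJ)/def2-SVP, in electronic energy in the gas phase, raises the barrier, counted from the separated molecules, by 4.6 kcal/mol. In the same way, going from B3LYP-D3(BJ)/def2-SVP to ωB97M-V/def2-TZVP//B3LYP-D3(BJ)/def2-SVP, in electronic energy in the gas phase, raises the barrier, counted from the separated molecules, by 2.2 kcal/mol.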